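`CC(=O)[N-:9]/[N+:3](C)=[N:6]/C(F)(F)F.C[C:2]#[CH:5]>>CC(=O)[N:9]1[N:3](C)[N:6](C(F)(F)F)[CH:5]=[C:2]1C`

`CC(=O)[N-:9]/[N+:3](C)=[N:6]/C(F)(F)F.N#CC[C:2]#[CH:5]>>CC(=O)[N:9]1[N:3](C)[N:6](C(F)(F)F)[CH:5]=[C:2]1CC#N`

The pair shown is made of two reactions of a single class: each time, from left to right as drawn, a 1,3-dipolar cycloaddition of an azimine to an alkyne.

The methyl member and the cyanomethyl member have the same azimine on the left-hand side, an open chain of three nitrogen atoms: N9 carries an acetyl group and the formal negative charge, N3 a methyl group and the formal positive charge, N6 a trifluoromethyl group, and N3 and N6 are joined by a double bond. Its partner on that side is a terminal alkyne, with the triple bond between C5, which bears hydrogen, and C2, which bears the substituent. The right-hand side of each reaction is a single neutral molecule with a five-membered ring of N9, N3, N6, C5 and C2. Two bonds are new in it: N6-C5 and N9-C2. No pair of atoms bonded on the left-hand side is left unbonded on the right-hand side. N6-N3 drops to a single bond, and C5-C2 is drawn as a double bond. The formal charges on N9 and N3 are gone. The changed group is the substituent on C2: a methyl group in the methyl member, a cyanomethyl group in the cyanomethyl member. On the left-hand side it sits directly on C2, an alkyne carbon; on the right-hand side it sits on the same atom, now a ring carbon bonded to N9. In the cyanomethyl member, the methylene carbon is the atom bonded to C2, and the cyano group stands one atom further off, on that methylene carbon.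

Structures are not part of the comparison: reactants and products are those optimised at B3LYP-D3(BJ)/def2-SVP for both levels; lower means further towards the negative; at 1.0 kcal/mol or less apart, two reaction energies are too close to call; the four reaction energies are electronic energies, computed for the gas phase; a reaction energy is, for both members, the difference between the separate, relaxed molecules of the two sides, left-hand side subtracted from right-hand side. The methyl member has a reaction energy of -67.6 kcal/mol at B3LYP-D3(BJ)/def2-SVP, the cyanomethyl member one of -71.3 kcal/mol; the difference comes to 3.7 kcal/mol, and the lower value belongs to the cyanomethyl member. For the reaction energy at B3LYP-D3(BJ)/def2-TZVP the calculation returns -57.8 kcal/mol for the methyl member and -61.2 kcal/mol for the cyanomethyl member: the cyanomethyl member is lower in reaction energy by 3.4 kcal/mol. The difference, the cyanomethyl member's reaction energy less the methyl member's, is itself a reaction energy: that of a formal exchange, the cyanomethyl member's reaction run forwards and the methyl member's run backwards. As the level changes, the methyl member's reaction energy shifts by +9.8 kcal/mol, the cyanomethyl member's by +10.1 kcal/mol; with its sign, the difference is -3.7 kcal/mol before and -3.4 kcal/mol after the change, 0.3 kcal/mol apart. For this class the count runs over 590 pairs, which draw on 390 reactions: this change of level shifts a reaction energy by 9.5 kcal/mol and the difference within a pair by 1.1 kcal/mol, median sizes; in eight pairs out of ten the difference changes by at most 1.8 kcal/mol; 463 pairs can be ranked at B3LYP-D3(BJ)/def2-SVP, and at B3LYP-D3(BJ)/def2-TZVP the ranking is unchanged in 425, reversed in none and lost, as too close, in 38; the pairs counted for the class include this pair. On a further pair from this class, no correction is applied: the difference at B3LYP-D3(BJ)/def2-SVP is taken over at B3LYP-D3(BJ)/def2-TZVP, and eight times out of ten that misses by 1.8 kcal/mol or less; in 425 of the 463 ranked pairs the lower member stays the same; single reaction energies are shifted at least twice as much, 9.5 kcal/mol against 1.1 kcal/mol in the median; the 1.8 kcal/mol reflects how the differences scatter, not how accurate either level is. The rule, applied to this pair, misses by 0.3 kcal/mol, within the 1.8 kcal/mol allowed; at B3LYP-D3(BJ)/def2-SVP as at B3LYP-D3(BJ)/def2-TZVP, the lower reaction energy belongs to the cyanomethyl member.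

How often such an estimate holds was counted on some computed cases of the class; for further cases it may hold less often.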